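The question: for `C[CH2:2][CH2:6][CH2:4][C:9](=O)C=O>>[CH2:4]=[CH2:6].C[CH2:2][C:9](=O)C=O`, which bonds change at the labelled atoms, and where does the barrier of this step stand in its class? By its class are meant the steps of two public data sets, computed anew, that share its pattern of bonds formed, broken and changed in order between the same elements. C2-C9 has to be made, and C4-C9 and C6-C2 have to be broken; in the same step C4-C6 rises to a double bond. The reactant `C[CH2:2][CH2:6][CH2:4][C:9](=O)C=O` is a neutral open chain of six carbons. A methyl group stands at one end and an aldehyde group at the other, and the carbon next to the aldehyde carbon, C9, is a ketone carbon. The four reacting carbons lie in an unbroken run along the chain, in the order C2, C6, C4, C9. C2 is a methylene carbon that bears the methyl group and is joined to C6. C6 is a methylene carbon that stands between C2 and C4. C4 is a methylene carbon joined to C9. C9 bears the ketone oxygen and the aldehyde group, and it has its remaining single bond to C4. In the reactant, C2 and C9 are linked only through C6 and C4. The ketone oxygen, the aldehyde group and the methyl group are outside the list of bonds that change, and every hydrogen stays on its carbon. At the saddle point, the reacting atoms C2, C6, C4 and C9 form a ring of four atoms. New in the products are the C2-C9 bond, which gives `C[CH2:2][C:9](=O)C=O`, where C9 now bears an ethyl group, and the double bond between C4 and C6, which gives ethene, `C=C`, as a separate molecule. Geometries from B3LYP-D3(BJ)/def2-SVP; on them electronic energies in the gas phase, barriers from the minimum at the reactant end of the path. The barrier of this step: 89.6 kcal/mol at B3LYP/def2-SVP; 87.9 kcal/mol at B3LYP-D3(BJ)/def2-SVP; the move, -1.7 kcal/mol. The class's own record, 413 steps computed alike: a median move of -0.5 kcal/mol, eight of ten from -1.3 kcal/mol to +0.1 kcal/mol: this step lies under the lower end of that span. A small median move, -0.5 kcal/mol: what counts on a next step of this class computed alike is the allowance, 0.8 kcal/mol around the barrier at B3LYP/def2-SVP with the median added: it held in eight of ten or more of these steps. For this step the sum did not come within the allowance: 89.1 kcal/mol, 1.2 kcal/mol from its barrier at B3LYP-D3(BJ)/def2-SVP; taken as it is, the barrier at B3LYP/def2-SVP misses that at B3LYP-D3(BJ)/def2-SVP by 1.7 kcal/mol; this step is one of the 413 steps counted.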